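The question is what replacing the isopropoxy group by fluorine, on the carbon next to the aldehyde carbon, does to the barrier and the transition state of this ring closure.

The isopropoxy member joins the diene `C=C/C=C/C` and the aldehyde `CC(C)OCC=O`, as drawn in `C/[CH:8]=[CH:4]/[CH:3]=[CH2:7].CC(C)OC[CH:2]=[O:1]>>CC(C)OC[C@@H:2]1[C@@H:8](C)[CH:4]=[CH:3][CH2:7][O:1]1`. In the diene, C8 carries the methyl group and C7 is the methylene end. In the aldehyde, C2 is the carbonyl carbon and O1 its oxygen. C2 carries a methylene group, and that methylene bears the isopropoxy group. The fluoro member keeps the diene and has the aldehyde `O=CCF`, where this methylene bears fluorine instead.

C8-C2 and C7-O1 form, and a ring of six atoms closes. C4-C3 rises to a double bond, while C8-C4, C3-C7 and C2-O1 drop to single bonds. The changed group stands one atom away from C2, on a methylene that neither gains nor loses a bond.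

The forecaster reasoned that fluorine would draw electrons from the carbonyl much more strongly than the isopropoxy group, and that C2 would become a better partner for C8. It thought that the isopropyl part would add size with no electronic benefit. The forecaster expected both effects to give the fluoro member the lower barrier. It reasoned that distance from the carbonyl carbon would weaken the inductive difference.

What follows is electronic energy at ωB97M-V/def2-TZVP on geometries from B3LYP-D3(BJ)/def2-SVP in the gas phase, with each barrier counted from the separated molecules, wherever nothing else is named. The members are compared by their exo transition states, and the endo ones are left out. On the order of the two barriers, the blind forecast that the fluoro member would have the lower barrier holds: the barrier in electronic energy above the separated molecules at ωB97M-V/def2-TZVP//B3LYP-D3(BJ)/def2-SVP in the gas phase for the isopropoxy member, 28.0 kcal/mol, is higher than that for the fluoro member, 26.5 kcal/mol. The blind forecast of 2.5 kcal/mol for the gap by which the fluoro member would lie below the other, both barriers taken in electronic energy above the separated molecules at ωB97M-V/def2-TZVP//B3LYP-D3(BJ)/def2-SVP in the gas phase, came out 1.0 kcal/mol too large, which counts as a hit. In the calculation, the barrier in electronic energy above the separated molecules at ωB97M-V/def2-TZVP//B3LYP-D3(BJ)/def2-SVP in the gas phase of the isopropoxy member lies 1.5 kcal/mol above that of the fluoro member.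

Next come the two transition states. Charges are IAO charges and bond orders are Wiberg bond orders in the IAO basis, at B3LYP-D3(BJ)/def2-SVP. The atom to ask about at the outset is C2, next to the changed group, and then O1, C8 and C7, the other ends of the two forming bonds, C8-C2 and C7-O1. In the optimised structures, the two members are about the same in the C8-C2 distance, the C7-O1 distance, the charge on C8, the charge on C7, the charge on C2 and the charge on O1, all at the transition state. Along the path, the transition state is central in both members.

At the end of the step stand `CC(C)OC[C@H]1OCC=C[C@@H]1C` for the isopropoxy member and `C[C@H]1C=CCO[C@@H]1CF` for the fluoro member. Between the two ends of the path, the reaction energy in electronic energy between the separate, relaxed molecules of the two sides at ωB97M-V/def2-TZVP//B3LYP-D3(BJ)/def2-SVP in the gas phase for the fluoro member, -27.5 kcal/mol, and that for the isopropoxy member, -26.8 kcal/mol, are about the same. Back at the barriers, the barrier in electronic energy above the separated molecules at B3LYP-D3(BJ)/def2-SVP in the gas phase for the fluoro member, 19.5 kcal/mol, is lower than that for the isopropoxy member, 21.4 kcal/mol.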